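`CC(C)/[CH:6]=[S+:4]/[O-:7].c1coc([C:5]#[CH:2])n1`

Study notes, sulfine step. Two new bonds have to be made, C6-C2 and O7-C5, and the whole change is drawn in `CC(C)/[CH:6]=[S+:4]/[O-:7].c1coc([C:5]#[CH:2])n1>>CC(C)[C@H:6]1[S:4][O:7][C:5](c2ncco2)=[CH:2]1`. C6-S4 drops to a single bond. C2-C5 is drawn as a triple bond on the left and as a double bond on the right.

Start with the left partner. C6 carries one hydrogen and the isopropyl group and is double-bonded to S4. S4 bears the formal positive charge, and O7, bonded to S4, bears the formal negative charge. The right partner is a terminal alkyne: C2 carries the hydrogen, and C5 carries a five-membered ring with one oxygen and one nitrogen, attached through the ring carbon between those two heteroatoms. So C6 ends up bonded to C2 and O7 to C5: the two ends of the chain C6, S4, O7 each pick up one alkyne carbon. On the right of the arrow the new ring runs C6, S4, O7, C5, C2 and back to C6, five atoms in all. Its double bond lies between C5 and C2, C5 still holds the heteroatom ring, and C6 still holds the isopropyl group. The formal charges are gone. The step drawn here, read from left to right, is a 1,3-dipolar cycloaddition of a sulfine (a thiocarbonyl oxide) to an alkyne.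

Conventions, for later me: barriers are counted from the complex of the two partners; unless something else is named they are given in electronic energy, in the gas phase, at B3LYP-D3(BJ)/def2-SVP. Same for the bonds: by bond order is meant the Wiberg bond order in the IAO basis, by charge the IAO charge.

Do C6-C2 and O7-C5 change together, or one after the other? Along the path C6-C2 changes before O7-C5.

Where on the path does the transition state lie? The transition state comes at 30% of the stretch of the path in which the bonds change, and judged by how far the bond changes have come, the transition state is early. The atoms to look at there are C6, C2, O7 and C5: 30% into the stretch of the path in which the bonds change, the electronic energy at B3LYP-D3(BJ)/def2-SVP in the gas phase stands at 18.3 kcal/mol above the complex of the two partners; C6-C2 is 2.06 Å long (bond order 0.43), O7-C5 is 2.53 Å long (0.17).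

How high is the barrier? The calculation gives an 18.3 kcal/mol barrier in electronic energy above the complex of the two partners at B3LYP-D3(BJ)/def2-SVP in the gas phase. Next to it stands a 26.8 kcal/mol barrier in electronic energy above the complex of the two partners at ωB97M-V/def2-TZVP//B3LYP-D3(BJ)/def2-SVP in the gas phase.

Then the eye goes to O7-C5: 76% into the stretch of the path in which the bonds change, the electronic energy at B3LYP-D3(BJ)/def2-SVP in the gas phase stands at 8.5 kcal/mol below the complex of the two partners; C6-C2 is 1.56 Å long (bond order 0.96), O7-C5 is 1.89 Å long (0.66).

The point at 76% of that stretch is not the path's end: its energy stands 50.6 kcal/mol above the minimum at the product end of the path. The calculation finds a reaction energy in electronic energy between the minima at the two ends of the path at B3LYP-D3(BJ)/def2-SVP in the gas phase that comes to -59.1 kcal/mol. A basis as small as def2-SVP describes oxidised sulfur poorly. B3LYP-D3(BJ)/def2-SVP puts this step's reaction energy too low: on the same geometries ωB97M-V/def2-TZVP gives -49.7 kcal/mol.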